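In `CC[C:4](C)=[C:8]=O.CC(C)[CH:9]=[O:6]>>CC[C@:4]1(C)[C:8](=O)[O:6][C@@H:9]1C(C)C` the bonds to be made are C4-C9 and C8-O6, and the bonds to be taken from double to single are C4-C8 and C9-O6. As drawn, from left to right, this step is a [2+2] cycloaddition of a ketene with a carbonyl compound to a beta-lactone.

The ketene is `CC[C:4](C)=[C:8]=O`, ethylmethylketene. Its C4 carries an ethyl group and a methyl group and is doubly bonded to C8. The other neighbour of C8 is the ketene oxygen, also joined by a double bond, so C8 bears no substituent and no hydrogen, and C4 bears no hydrogen either. The carbonyl compound is `CC(C)[CH:9]=[O:6]`, isobutyraldehyde. Its C9 carries one hydrogen and an isopropyl group and is doubly bonded to O6, which has no other neighbour.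

The two molecules are joined at both ends, and no atom is lost. C4-C9 forms between the ketene carbon that holds the two alkyl groups and the aldehyde carbon. C8-O6 forms between the ketene's carbonyl carbon and the aldehyde oxygen. C4-C8 drops to a single bond, and C9-O6 drops to a single bond.

The product is `CC[C@:4]1(C)[C:8](=O)[O:6][C@@H:9]1C(C)C`. New in it is a four-membered ring of C4, C8, O6 and C9. C4 is now a quaternary carbon with its ethyl and methyl groups outside the ring, C8 keeps its oxygen as an exocyclic carbonyl group, and C9 keeps its hydrogen and isopropyl group. The product is drawn with a defined configuration at C4 and at C9.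

Geometries from B3LYP-D3(BJ)/def2-SVP; on them electronic energies in the gas phase, barriers from the separated molecules. The barrier of this step: 29.6 kcal/mol at B3LYP/def2-SVP; 21.9 kcal/mol at B3LYP-D3(BJ)/def2-SVP; the move, -7.7 kcal/mol. The class's own record, 357 steps computed alike: a median move of -5.8 kcal/mol, eight of ten from -7.6 kcal/mol to -4.4 kcal/mol: this step lies under the lower end of that span. In eight of ten or more of these steps the class's median, added to the barrier at B3LYP/def2-SVP, gave the barrier at B3LYP-D3(BJ)/def2-SVP to within 1.8 kcal/mol: on a next step of the class computed alike allow for that much. For this step the sum is 23.8 kcal/mol and the barrier at B3LYP-D3(BJ)/def2-SVP 21.9 kcal/mol: 1.9 kcal/mol apart, outside the allowance.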